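Swap one group on the carbon next to sulfur in a small sulfur ring: how much of the ring opening changes?

Start with what you can draw. Here is the first case: `Fc1ccc([C@H:9]2[CH:4]=[CH:5][S:1]2)cc1>>Fc1ccc(/[CH:9]=[CH:4]/[CH:5]=[S:1])cc1`. The reactant `Fc1ccc([C@H:9]2[CH:4]=[CH:5][S:1]2)cc1` holds a four-membered ring of one sulfur and three carbons, with a double bond between two of those carbons and a 4-fluorophenyl group on the saturated carbon. Walk round the labels with me. S1 is bonded to C5 and to C9, C5 is bonded to C4 by the double bond, and C4 is bonded to C9. S1-C9 breaks. C4-C9 rises to a double bond, S1-C5 rises to a double bond, and C5-C4 drops to a single bond. What do you get? An open chain, with C5-C4 between the two double bonds.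

Now the second case: `C[Si](C)(C)C[C@@H:9]1[CH:4]=[CH:5][S:1]1`. It has the same ring and the same bond changes, with one difference: on C9 the 4-fluorophenyl group gives way to a (trimethylsilyl)methyl group. Where does the change sit? Directly on C9, the atom at one end of the breaking bond and at one end of C4-C9.

So what is open? Does the barrier move with the group? Do the two saddle points look alike, with S1-C9 at one distance? Does the step end at one energy?

How high is the barrier, then? Energies are given in electronic energy at ωB97M-V/def2-TZVP//B3LYP-D3(BJ)/def2-SVP in the gas phase and a barrier is counted from the reactant at its lowest located minimum, unless something else is named. Setting the two members side by side, from the 4-fluorophenyl member to the (trimethylsilyl)methyl member the barrier in electronic energy above the reactant at its lowest located minimum at ωB97M-V/def2-TZVP//B3LYP-D3(BJ)/def2-SVP in the gas phase goes down by 2.1 kcal/mol, from 21.6 kcal/mol to 19.5 kcal/mol.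

Now look at each saddle point. Bond orders are Wiberg bond orders in the IAO basis, at B3LYP-D3(BJ)/def2-SVP. Which bond do you ask about? The group sits on C9, and S1-C9 is the bond that breaks there. How long has it grown by the transition state? S1-C9 at the transition state of the 4-fluorophenyl member, 2.49 Å, is longer than that bond at the transition state of the (trimethylsilyl)methyl member, 2.44 Å. And where do the two saddle points stand on the path from reactant to product? The transition state is central in both members.

Where does the step end? The 4-fluorophenyl member arrives at `Fc1ccc(/[CH:9]=[CH:4]/[CH:5]=[S:1])cc1` and the (trimethylsilyl)methyl member at `C[Si](C)(C)C/[CH:9]=[CH:4]/[CH:5]=[S:1]`, each with C9 and C4 joined by the new double bond and S1 doubly bonded to C5. And the energy of that ending? The reaction energy in electronic energy between the reactant and the product, each at its lowest located minimum at ωB97M-V/def2-TZVP//B3LYP-D3(BJ)/def2-SVP in the gas phase for the 4-fluorophenyl member, -7.1 kcal/mol, and that for the (trimethylsilyl)methyl member, -7.5 kcal/mol, are about the same.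

That leaves one more pair of barriers for you to set side by side. The barrier in electronic energy above the reactant at its lowest located minimum at B3LYP-D3(BJ)/def2-SVP in the gas phase for the 4-fluorophenyl member, 14.0 kcal/mol, and that for the (trimethylsilyl)methyl member, 13.2 kcal/mol, are about the same.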